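I start with what hangs on the atoms that react. In the azide `COC(=O)[N:1]=[N+:5]=[N-:8]`, N1 carries the methoxycarbonyl group, a carbonyl with a methoxy on it. N5 in the middle of the chain has a formal plus charge, and N8 at the end has a formal minus charge and no substituent at all. The other partner, `[CH2:6]=[CH:9]B(OC)OC`, is a vinyl group on boron: C9 holds the boron with its two methoxy groups, and C6 next to it is a bare methylene end. The reaction as drawn is `COC(=O)[N:1]=[N+:5]=[N-:8].COB(OC)[CH:9]=[CH2:6]>>COB(OC)[C@@H:9]1[N:1](C(=O)OC)[N:5]=[N:8][CH2:6]1`.

The step drawn here, read from left to right, is a 1,3-dipolar cycloaddition of an azide to an alkene.

Reading the drawing across the arrow, two bonds form: N1-C9 and N8-C6. So N1, the nitrogen with the ester group, ends up bonded to C9, the carbon with the boron, and N8, the bare end of the azide, ends up bonded to the methylene carbon C6. N1-N5 drops to a single bond, and C9-C6 drops to a single bond. The formal charges are gone on the right-hand side, and the product holds a five-membered ring of three nitrogens and two carbons, with boron on one ring carbon and the ester group on one ring nitrogen.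

The drawing leaves two things open for a chemist planning this: how high the climb is, and where on the path the transition state stands. In what comes next, by bond order is meant the Wiberg bond order in the IAO basis, by charge the IAO charge. Unless something else is named, barriers are counted from the complex of the two partners and given in electronic energy, in the gas phase, at B3LYP-D3(BJ)/def2-SVP.

Where does the transition state lie? The transition state lies at 46% of the stretch of the path in which the bonds change. The atoms to watch are N1 and C9, and N8 and C6. 46% of the way along the stretch of the path in which the bonds change, the electronic energy at B3LYP-D3(BJ)/def2-SVP in the gas phase lies 18.4 kcal/mol above the complex of the two partners; N1-C9 measures 2.21 Å (bond order 0.27), N8-C6 measures 2.06 Å (0.41).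

How high is that climb? The calculation gives a barrier of 18.4 kcal/mol at B3LYP-D3(BJ)/def2-SVP in the gas phase, in electronic energy, above the complex of the two partners. Beside it stands a barrier of 22.7 kcal/mol at ωB97M-V/def2-TZVP//B3LYP-D3(BJ)/def2-SVP in the gas phase, in electronic energy, above the complex of the two partners.

How far have the two forming bonds come at the transition state? At the transition state the two forming bonds stand, on average, at 35% of their change in bond order; under 40% counts as early and over 60% as late, so it is early; the per cent of the stretch measures something else, the place on the way. The path runs in one stage.

Now back to N1-C9 and N8-C6, beyond the barrier: 96% of the way along the stretch of the path in which the bonds change, the electronic energy at B3LYP-D3(BJ)/def2-SVP in the gas phase lies 7.6 kcal/mol below the complex of the two partners; N1-C9 measures 1.68 Å (bond order 0.83), N8-C6 measures 1.50 Å (0.96). At 96% of that stretch the path is not yet at its end: the energy there lies 14.3 kcal/mol above the minimum at the product end of the path. The step as drawn has a -21.9 kcal/mol reaction energy at B3LYP-D3(BJ)/def2-SVP in the gas phase, in electronic energy, between the minima at the two ends of the path.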